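`[Rh+2:4]<-1<-2<-3<-4([O:1]C(=[O:2])C(C)(C)C)(<-[cH]5[cH-]4[cH]3[cH]1[cH]52)<-[n:5]1n(cc(OC)c(c1-c1n(-c2ccccc2)nc[cH:6]1)=O)C1CC1`

The pyridazinone ring stays whole on both sides of the step, with its cyclopropyl group on one nitrogen and its methoxy group on carbon. N5 stays on Rh4. The phenyl group stays on the pyrazole nitrogen. I write the step out: `[Rh+2:4]<-1<-2<-3<-4([O:1]C(=[O:2])C(C)(C)C)(<-[cH]5[cH-]4[cH]3[cH]1[cH]52)<-[n:5]1n(cc(OC)c(c1-c1n(-c2ccccc2)nc[cH:6]1)=O)C1CC1>>[Rh+2:4]<-1<-2<-3<-4<-5([c:6]6cnn(c6-c6[n:5]5n(C5CC5)cc(c6=O)OC)-c5ccccc5)(<-[cH]5[cH]1[cH]2[cH-]4[cH]53)<-[O:1]=C([OH:2])C(C)(C)C`. Both geometries and energies were produced by the neural network potential OrbMol v2. I start at the metal. Arrows mark atoms through which ligands lend electrons to the metal, and neighbouring carbons with arrows are held side-on as one unit. At the start Rh4 bears cyclopentadienyl and pivalate. The drawing leaves it out, but at the start C6 is in contact with Rh4. The start is the form with one carboxylate arm free, and the cost of reaching it from the chelate is not counted. Now the action at C6, H6 and O2. The step is a carbon-hydrogen cleavage at rhodium in which a bound carboxylate takes the hydrogen. In the drawing Rh4-C6 and H6-O2 form while C6-H6 breaks. The system is a singly charged cation, treated without a counterion.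

The forecaster had the drawing, the kind of step and a note on the starting form, and no number. It took the metal for a cationic half-sandwich rhodium with a bare ring, small and less electron-rich than a fully methylated one, which left it electrophilic and uncrowded. N5 anchored the metal and held C6 in place to close the metallacycle, it reasoned, with little reorganisation needed. With C6 already touching rhodium and O2 free as an internal base, it judged that much of the cost had been paid and that only the proton shift from C6 to O2 remained. It took the pyrazole carbon as electron-rich and the tert-butyl carboxylate as a good base, allowed a little cost for twisting the two heterocycles into the metallacycle, and settled on a modest barrier. For the saddle it pictured a concerted transfer with Rh4-C6 almost finished and C6-H6 clearly stretched, the proton roughly midway but still nearer carbon.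

Now I turn to the calculation. OrbMol v2 aims to copy ωB97M-V/def2-TZVPD, and a small network trained at this level on similar steps corrected the electronic energies. Zero-point energy is left out of the electronic energies, while a hydrogen moves in this step. Gas-phase electronic energy is meant, counted from the first minimum. The computation shows a climb of 12.2 kcal/mol to the saddle point. One starting conformer lies behind the barrier. On the barrier the forecaster said 11.0 kcal/mol, which is 1.2 kcal/mol too low. The end minus the start comes to 0.8 kcal/mol, and the two count as level.

I walk through the geometry next. At the saddle point Rh4-N5 is 2.17 Å; it is 2.18 Å before the step and 2.19 Å after the step. Rh4-O1 moves from 2.02 Å through 2.08 Å in the transition state to 2.14 Å. The angle O1-Rh4-C6 is 95° at the saddle. The angle N5-Rh4-C6 passes from 78° in the transition state to 77° after the step. I follow the proton now. The angle C6-H6-O2 is 172° at the saddle. H6-O2 goes from 1.27 Å in the transition structure to 0.99 Å after the step. Before the step C6-H6 is 1.08 Å, at the saddle point 1.34 Å. At the saddle the proton is thus nearer oxygen, so the guess that it would still be nearer carbon did not hold. The guess for C6-H6 at the transition state, 1.36 Å, lay 0.02 Å too long. I end at the new bond to the metal. At the transition state Rh4-C6 reads 2.12 Å; it is 2.39 Å before the step and 2.01 Å after the step. The guess of 2.17 Å for Rh4-C6 at the transition state lay 0.05 Å too long.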